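`CC[C:7]#[N+:6][CH-:9][C:4]1=[C:5]([CH3:3])CCCC1>>CC/[CH:7]=[N:6]/[CH:9]=[C:4]1/CCCC[C:5]1=[CH2:3]`

`N#CC[C:7]#[N+:6][CH-:9][C:4]1=[C:5]([CH3:3])CCCC1>>N#CC/[CH:7]=[N:6]/[CH:9]=[C:4]1/CCCC[C:5]1=[CH2:3]`

One class holds both reactions shown: taken from left to right as drawn, either one is a [1,6] shift of hydrogen from a methyl group, cis to the dipole on the far carbon of the vinyl group, to the nitrile carbon of a C-vinyl nitrile ylide, giving a 2-azatriene.

The ethyl member and the cyanomethyl member are both built on a six-membered carbon ring. On the left-hand side of each reaction, two neighbouring ring atoms, C4 and C5, share a double bond. C5 carries the methyl carbon C3, with H3 as one of its hydrogens. C4 carries C9, a carbon with one hydrogen and a formal negative charge. C9 is bonded to N6, which has a formal positive charge and a triple bond to C7, the nitrile carbon. On the right-hand side both formal charges are gone, and the triple bond has become a double bond. H3-C7 is a new bond, and H3-C3 is lost. C3-C5 rises to a double bond, leaving C3 a methylene end. C4-C9 also rises to a double bond, and C5-C4 drops to a single bond. The one group that is changed stands on C7 on both sides, so it sits on an atom whose bonds change. It is an ethyl group in the ethyl member and a cyanomethyl group in the cyanomethyl member. Its methylene carbon is bonded to C7 and carries a methyl group in the ethyl member, a cyano group in the cyanomethyl member.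

Reaction energies are ranked with their signs, the more negative being the lower, and not ranked at 1.0 kcal/mol or less apart; the four reaction energies are computed at B3LYP-D3(BJ)/def2-SVP for the gas phase; structures are not part of the comparison: reactants and products are those of B3LYP-D3(BJ)/def2-SVP, and so are the harmonic frequencies; one definition serves both members: right-hand side less left-hand side, taken between the reactant and the product, each at its lowest located minimum; each free energy is that of ideal gases at 1 atm and 298.15 K.

In electronic energy, -20.6 kcal/mol is computed as the reaction energy of the ethyl member, -18.2 kcal/mol as that of the cyanomethyl member; the two differ by 2.4 kcal/mol, with the ethyl member the lower.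

The ethyl member's reaction energy in free energy amounts to -18.6 kcal/mol, the cyanomethyl member's to -17.0 kcal/mol; the two differ by 1.6 kcal/mol, with the ethyl member the lower.

The difference, the cyanomethyl member's reaction energy less the ethyl member's, is what a formal exchange would cost or give: the cyanomethyl member's reaction forwards together with the ethyl member's backwards.

On going from electronic energy to free energy the reaction energy of the ethyl member shifts by +2.0 kcal/mol, the one of the cyanomethyl member by +1.2 kcal/mol; the difference between the two changes by 0.8 kcal/mol, from +2.4 kcal/mol to +1.6 kcal/mol.

From 113 reactions of this class 123 pairs were formed and counted: this change of the kind of energy shifts a reaction energy by 2.1 kcal/mol and the difference within a pair by 0.5 kcal/mol, median sizes; in eight pairs out of ten the difference changes by at most 1.0 kcal/mol; a lower member is named in electronic energy in 88 pairs; in free energy that member stays lower in 78, gives way in none, and the call is too close in 10; the pairs counted for the class include this pair.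

For one more pair from the class, the difference in free energy can be put equal to the one in electronic energy, a rule that is off by 1.0 kcal/mol or less eight times out of ten; of the 88 ranked pairs the ranking survives in 78; single reaction energies are shifted at least twice as much, 2.1 kcal/mol against 0.5 kcal/mol in the median; the counts compare one setting with the other and give no verdict on the harmonic treatment.

The rule, applied to this pair, misses by 0.8 kcal/mol, within the 1.0 kcal/mol allowed; and the ethyl member keeps the lower reaction energy from electronic energy to free energy.

How often such an estimate holds was counted on some computed cases of the class; for further cases it may hold less often.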